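Student: For the bonds to be made and broken in `C[C:3](C)=[N:6][C@H:8](O)[N:4](C)C>>C[C:3](C)(/[N:6]=[CH:8]/O)[N:4](C)C`, N4-C3 and C8-N4, what happens at the atoms, and how far does the barrier shift between two kinds of calculation?

Tutor: The class of this step gathers steps that start from one molecule, drawn from a public data set and recomputed alike, in each of which, as here, a carbon-nitrogen bond forms, a carbon-nitrogen bond breaks, a carbon-nitrogen single bond becomes a double bond and a carbon-nitrogen double bond becomes a single bond. In the steps of one class the same bonds change and the same ones share an atom; the members have at most 10 non-hydrogen atoms.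

Start at C8 of the reactant, `C[C:3](C)=[N:6][C@H:8](O)[N:4](C)C`. This carbon is a stereocentre with four different partners: a hydroxyl group, one hydrogen, the dimethylamino nitrogen N4 and the imine nitrogen N6. N6 is joined by its double bond to C3, and C3 carries two methyl groups. N4 bears two methyl groups of its own. The dimethylamino group passes from C8 to C3, across N6. C8-N4 breaks and N4-C3 forms. C3-N6 drops to a single bond, and C8-N6 rises to a double bond. At the saddle point the reacting atoms C3, N6, C8 and N4 form a ring of four atoms. In the product, `C[N:4](C)[C:3](C)(C)/[N:6]=[CH:8]/O`, C3 bears four non-hydrogen partners, with N4 as the new one. C8 is no longer a stereocentre: it now bears N6 by a double bond, along with the hydroxyl group and one hydrogen.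

Barriers from the minimum at the reactant end of the path, in electronic energy, in the gas phase, on geometries optimised at B3LYP-D3(BJ)/def2-SVP. The barrier of this step: 50.7 kcal/mol at B3LYP/def2-SVP; 48.3 kcal/mol at B3LYP-D3(BJ)/def2-SVP; the move, -2.4 kcal/mol. The class's own record, 116 steps computed alike: a median move of -0.7 kcal/mol, eight of ten from -2.3 kcal/mol to 0.0 kcal/mol: this step lies under the lower end of that span. The class's median move, -0.7 kcal/mol, is smaller than the allowance, so it is the allowance that counts; for a next step computed alike expect the barrier at B3LYP-D3(BJ)/def2-SVP within 1.6 kcal/mol of its barrier at B3LYP/def2-SVP plus the class's median: eight of ten or more of the counted steps lay inside. Taken as it is, this step's barrier at B3LYP/def2-SVP misses the one at B3LYP-D3(BJ)/def2-SVP by 2.4 kcal/mol; the sum with the median, 50.0 kcal/mol, is 1.7 kcal/mol off, outside the allowance. This step is one of the 116 steps counted.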